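Student: How close can somebody get to the transition state of this fragmentation with nothing but the drawn structures in hand?

Let us begin with what the forecaster could see, and what not. It saw the reactant `C[C:4](=O)[C:6](C)=[CH2:8]` and the two products `C[CH:4]=O` and `C[C:6]#[CH:8]`. It was told which bonds change, and what was wanted. It saw no energy, no length and no bond order. What anyone can read off the drawing is this. H8 sits on the terminal alkene carbon C8. C8 is double-bonded to C6, which bears a methyl group. C6 is bonded to the carbonyl carbon C4. In the products the former H8 is bonded to C4. The C4-H8 bond forms, the C8-H8 bond breaks and the C4-C6 bond breaks. The reacting atoms C4, C6, C8 and H8 make up a ring of four atoms at the transition state.

Now the reasoning toward the barrier. The forecaster reasoned that a four-centre arrangement of this kind is electronically unfavourable, so it expected a very high barrier. It thought of related four-centre eliminations that cleave a carbon-carbon bond, and it expected this case to lie within their range. The forecaster argued that the acyl group should help somewhat, because its carbonyl pi system could offer an acceptor orbital for the migrating hydrogen. Its value for the barrier should therefore sit toward the bottom of that range.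

On the geometry, the forecaster pictured H8 bridging a wide gap between C8 and C4. It expected the hydrogen to be shared between the two carbons. The forecaster thought that the sp-like carbon would keep H8 tightly, which should leave H8 closer to C8 than to C4. Against this it reasoned that strong bonds are given up for weaker ones, so the structure should look product-like. Weighing both, it expected C8-H8 to be clearly stretched and C4-H8 only partly formed. The forecaster concluded that the transition state would be late, because it thought the reaction costs energy and the carbon-carbon bond would be heavily broken.

Bond orders (Wiberg, IAO basis) and IAO charges are ours, at B3LYP-D3(BJ)/def2-SVP on the geometries of the RGD1 data set. The saddle point and the energies are that set's own: electronic energies at B3LYP-D3/TZVP in the gas phase, each side as the set optimised it, each molecule on its own. The set assigned the saddle point to this reaction with a trained classifier, and it reports no path followed from it at a DFT level.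

We take the hydrogen's new partner to begin with. The optimised saddle point has C4-H8 measuring 1.25 Å at the transition state. On that distance: the forecast of 1.55 Å for C4-H8 is 0.30 Å longer than the calculated value. The bond that H8 gives up comes next, and the same structure shows C8-H8 measuring 1.66 Å. The forecast of 1.35 Å for C8-H8 is 0.31 Å shorter than the calculated value. The carbon-carbon bond of the ring appears as C4-C6 measuring 1.71 Å.

How far has each bond changed at the saddle point? The bond orders speak to that: C4-H8 has made 67% of its change in bond order, and C8-H8 has made 76% of its change in bond order. For the third bond, C4-C6 has made 38% of its change in bond order. This carbon-carbon bond is less broken than the forecaster expected. Over the set, the three forming and breaking bonds have made 60% of their change in bond order on average. As to the look of the saddle point, the blind forecast that the transition state would be late holds: the transition state is late.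

The energies remain. For the fragmentation the data set has a reaction energy of 42.0 kcal/mol. The way back from aldehyde and alkyne faces a reverse barrier of 56.1 kcal/mol above the separate products. In the forward direction the calculation finds a 98.1 kcal/mol barrier above the reactant. Set against this number, the blind forecast of 96.0 kcal/mol for the barrier lies 2.1 kcal/mol under the calculated value.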